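How high is the barrier of this step? Begin with the drawing, and the figure will come at the end.

`CC(=O)CC[C@@H]1[C@H]2CC[C:6](=[O:5])[C@@H](C(C)C)[C@@H]12.[RuH:4]<-1<-2<-3<-4<-5<-6(<-[c]7([cH]5[c]4(C)[cH]3[c]2([cH]17)C)C)[O]CC[NH:3]6C>>CC(=O)CC[C@@H]1[C@H]2CC[C@@H:6]([OH:5])[C@@H](C(C)C)[C@@H]12.[Ru:4]<-1<-2<-3<-4<-56(<-[c]7([cH]5[c]4(C)[cH]3[c]2([cH]17)C)C)[N:3](CC[O]6)C`

Both geometries and energies were obtained with OrbMol v2, which is a neural network potential. What sits on the metal? In the starting complex Ru4 carries mesitylene and an amino alkoxide. H4 is a hydride on Ru4, and H3 sits on N3, which also carries a methyl group. A two-carbon bridge links N3 to the oxygen on the metal, and that makes a five-membered chelate ring. The other partner holds two ketones. O5-C6 lies in a six-membered ring fused to a cyclopropane ring, with an isopropyl group beside C6, and the second ketone sits in a side chain on the cyclopropane ring. Which atoms move? In the drawing C6-H4 and O5-H3 form, and Ru4-H4 and N3-H3 break. What is the step, then? In kind, the step is a transfer of two hydrogens, one from ruthenium and one from nitrogen, to a carbonyl group. The side-chain ketone and the cyclopropane ring keep all their bonds here.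

The drawing still leaves you some questions. Do the partners part? The two molecules make up one complex at the start and at the end. Do the hydrogens travel as one, or does the hydride go first? At the transition state the hydride lies nearer to carbon than to the metal but still bridges both, and the proton is on the move. Does the path stop on the way? The path runs through to the alcohol, and it is less sure that no ion pair, with the hydride alone moved, lies on the way behind a saddle point of its own.

Now the shape. What can you say of the two minima? Bond lengths at the start and the end are left out, as too few were checked. Keep your eye on H4 and H3 instead. Take the hydride first. C6-H4 measures 1.20 Å at the top of the barrier, and Ru4-H4 stands at 1.93 Å at the top of the barrier. The angle Ru4-H4-C6 is 156° at the top of the barrier. Now the proton. N3-H3 measures 1.16 Å at the top of the barrier, and at the top of the barrier O5-H3 stands at 1.35 Å. The angle N3-H3-O5 is 171° at the top of the barrier. Around these two atoms, O5-C6 is 1.34 Å at the top of the barrier, and Ru4-N3 is 2.11 Å at the top of the barrier.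

Turn to the energies. OrbMol v2 imitates ωB97M-V/def2-TZVPD; a small network trained at this level on similar steps corrected its electronic energies. Now you can go back to the opening question. The scale is gas-phase electronic energy, from the starting form. The step demands a climb of 18.4 kcal/mol to the saddle point. Only one starting arrangement and conformer of the partners was followed. The second minimum sits 8.4 kcal/mol above the first, and the final form faces a barrier of 10.0 kcal/mol for the way back. Electronic energies include no zero-point energy, while a hydrogen moves in this step.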